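Notes to self on this sulfine step. Start with the drawing, `C/[CH:3]=[S+:4]/[O-:7].COC(=O)C[C:2]#[CH:9]>>COC(=O)C[C:2]1=[CH:9][C@@H:3](C)[S:4][O:7]1`, and with what sits on the reacting atoms. Partner A is `C/[CH:3]=[S+:4]/[O-:7]`, which bears C3, S4 and O7, and partner B is `[CH:9]#[C:2]CC(=O)OC`, which bears C2 and C9. C3 carries a methyl group and one hydrogen and is drawn double to S4. S4 holds the formal positive charge, and O7, bonded to S4, holds the formal negative one. On the other molecule C9 is the alkyne end with its hydrogen, while C2 carries a methylene group, and the ester group sits on that methylene.

As drawn, from left to right, this step is a 1,3-dipolar cycloaddition of a sulfine (a thiocarbonyl oxide) to an alkyne. This sulfine has two forms, and this step starts from the one with the larger group on carbon across from the oxygen; its barrier and reaction energy count from that form alone.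

Two bonds form, C3-C9 and O7-C2, and these close a ring of five atoms: C2, C9, C3, S4 and O7. C3-S4 drops to a single bond. C9-C2 is drawn triple on the left and double on the right. Open questions: is there an intermediate on the way, how long are the new bonds at the saddle point, how far has each one come, what does it cost to bend each molecule into shape, and how high is the climb?

Intermediate first. The path has a single stage. The optimised structure has lengths of 2.12 Å for C3-C9 and 2.29 Å for O7-C2 at the transition state, with the reacting atoms in a ring of five. For comparison, the calculation has C3-C9 at 1.51 Å at the product end of the path and O7-C2 at 1.36 Å.

Now how far each bond has moved, and first the yardstick: the bond orders are of Wiberg's kind, in the IAO basis, at B3LYP-D3(BJ)/def2-SVP. The bond order of O7-C2 at the transition state, 0.24, is smaller than that of C3-C9, 0.39. Set against the product bonds, C3-C9 has covered 39% of the way to its product bond order at the transition state, and O7-C2 has covered 23% of the way to its product bond order. Along the path O7-C2 lags behind C3-C9. Inside the partners, the saddle point has a bond order of 1.32 for C3-S4 at the transition state, a bond order of 2.48 for C9-C2 and a bond order of 1.15 for S4-O7. The two forming bonds have made 31% of their change in bond order on average, and the saddle point is early.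

How do the frontier orbitals pair up? Two pairings are open, one in each direction. The gap from the HOMO of partner A to the LUMO of partner B at B3LYP-D3(BJ)/def2-SVP, 6.8 eV, is larger than the gap from the HOMO of partner B to the LUMO of partner A at B3LYP-D3(BJ)/def2-SVP, 5.5 eV.

Now the energies. Unless the sentence names something else, read every energy as electronic energy at ωB97M-V/def2-TZVP on geometries from B3LYP-D3(BJ)/def2-SVP in the gas phase and every barrier as measured from the complex of the two partners. How high is the climb? The calculation gives a 27.5 kcal/mol barrier above the complex of the two partners, in electronic energy at ωB97M-V/def2-TZVP//B3LYP-D3(BJ)/def2-SVP in the gas phase.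

What does the bending cost? The electronic distortion energy of partner B at B3LYP-D3(BJ)/def2-SVP in the gas phase, 9.9 kcal/mol, is smaller than that of partner A, 13.1 kcal/mol. The new contact brings an electronic interaction energy of -14.5 kcal/mol between the two distorted partners at the transition state at B3LYP-D3(BJ)/def2-SVP in the gas phase. The 13.1 kcal/mol of electronic energy to distort partner A, the 9.9 kcal/mol of electronic energy to distort partner B and the electronic interaction energy of -14.5 kcal/mol between them add up to the barrier of 8.5 kcal/mol in electronic energy above the separated molecules at B3LYP-D3(BJ)/def2-SVP in the gas phase.

And where does the step end? The path closes with a reaction energy that comes to -46.0 kcal/mol between the minima at the two ends of the path, in electronic energy at ωB97M-V/def2-TZVP//B3LYP-D3(BJ)/def2-SVP in the gas phase.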